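How high is the barrier of the step `C[C:6](=[CH2:8])[CH2:5][S@:3](C)=[N:9]S(=O)(=O)C1OCCO1>>C[C:6]([CH2:8][N:9](S(=O)(=O)C1OCCO1)[S:3]C)=[CH2:5]`, how long are C8-N9 and C5-S3 at the transition state, and where on the path does that transition state stand?

From the structures one would first expect N9 to be strongly nucleophilic, because of a formal negative charge, which the forecaster mistakenly took to be shared with S3: in the ylide form N9 is negative and S3 is positive. The sulfonyl group on N9 should pull that density back and temper the reactivity without destroying it.

The drawing fixes what has to change. In the reactant, S3 carries a methyl group, the methylene carbon C5 and N9, the last by a double bond. C5 is joined to C6, which bears a methyl group and a double bond to the methylene end C8. The sulfonyl group stands on a five-membered ring with two oxygen atoms. C8-N9 forms and C5-S3 breaks, while C6-C5 rises to a double bond and C8-C6 and S3-N9 drop to single bonds. In the product, N9 holds S3, C8 and the sulfonyl group.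

As drawn, from left to right, this step is a [2,3] rearrangement of an allyl sulfilimine to an N-allyl sulfenamide.

The methyl group on C6 should stabilise the positive character that would develop on the allyl fragment as C5 detaches from S3. The forecaster judged the ring on the sulfonyl group too remote to act other than inductively. The forecaster concluded that the electron withdrawal of the sulfonyl group would nudge the barrier upward from the easiest cases. For the geometry, the forecaster reasoned that a large, soft sulfur would let its bond to C5 stretch readily. It expected the cleavage of C5-S3 to be well advanced at the transition state, and it expected C8-N9 to be still long. Bond breaking would outpace bond making and the product should be the stabler end, so the forecaster concluded that the transition state would be central, with an asynchrony that should stay moderate.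

Now to the calculation. For the energies, unless something else is named, barriers are counted from the reactant at its lowest located minimum and given in electronic energy, in the gas phase, at ωB97M-V/def2-TZVP//B3LYP-D3(BJ)/def2-SVP. For this step the calculation gives a barrier that comes to 21.2 kcal/mol above the reactant at its lowest located minimum, in electronic energy at ωB97M-V/def2-TZVP//B3LYP-D3(BJ)/def2-SVP in the gas phase. The blind forecast of 22.0 kcal/mol for the barrier in electronic energy above the reactant at its lowest located minimum at ωB97M-V/def2-TZVP//B3LYP-D3(BJ)/def2-SVP in the gas phase came out 0.8 kcal/mol too high, which counts as a hit. Over the whole step, the calculation arrives at a reaction energy that comes to -16.3 kcal/mol between the reactant and the product, each at its lowest located minimum, in electronic energy at ωB97M-V/def2-TZVP//B3LYP-D3(BJ)/def2-SVP in the gas phase.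

The geometry of the bond that breaks opens with C5-S3 measuring 1.87 Å at the reactant end of the path and then comes to C5-S3 measuring 2.40 Å at the transition state. The forecast of 2.40 Å for C5-S3 came out exactly right, which counts as a hit. The bond that forms shows C8-N9 measuring 2.35 Å. The forecast of 2.10 Å for C8-N9 came out 0.25 Å too short. The path closes with C8-N9 measuring 1.48 Å at the product end of the path.

The motion across the saddle point appears as a single imaginary frequency of 228i cm-1. Of the stretching of the two forming and breaking bonds in the imaginary mode, C8-N9 makes up 54%.

To say how far each bond has come, by bond order is meant the Wiberg bond order in the IAO basis, by charge the IAO charge, at B3LYP-D3(BJ)/def2-SVP. The two bonds that form and break stand at a C8-N9 bond order of 0.24 at the transition state and a C5-S3 bond order of 0.40. The two bonds of the allyl unit stand at a C6-C5 bond order of 1.37 and a C8-C6 bond order of 1.54. Along the path the bonds change in one stage, and along the path C5-S3 changes before C8-N9. C8-N9 has covered 24% of the way to its product bond order at the transition state, and C5-S3 has covered 53% of the way to its product bond order. The two forming and breaking bonds have made 38% of their change in bond order on average, and the calculation adds a synchronicity of 0.63 at the transition state. The blind forecast that the transition state would be central does not hold: the saddle point is early.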